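I take the forecaster's first look at the structures: `[N:2](C)(C[C@@H]1CN(c2cc3c(c(c(cn3C(C)(C)C)C(O)=O)=O)cc2F)CC1)CCC[CH2:8][Br:5]>>[C@H]1(CN(CC1)c1c(cc2c(c(cn(C(C)(C)C)c2c1)C(O)=O)=O)F)C[N+:2]1(C)[CH2:8]CCC1.[Br-:5]`. The step is a displacement of bromide by an amine of the same chain, which closes a ring. The forecaster reasoned that the lone pair of N2 would attack C8 from the back and expel bromide.

I read the drawing myself. N2 carries a methyl group and a chain of four carbons that ends in C8, and C8 holds Br5. N2-C8 forms and C8-Br5 breaks. The product has a new five-membered ring and a positive charge, and bromide stands apart as an anion.

Back to the forecaster's thinking. It thought the neutral amine would become a cation paired with a bromide anion. The forecaster argued that only the attraction between the ammonium centre and the departing bromide would pay for that separation. It inferred that the transition state should be late, with much of the charge transfer done before the energy turns over. The forecaster expected a substantially stretched carbon-bromine bond and a fairly well developed nitrogen-carbon bond. The forecaster reasoned that the tether would bring the nitrogen close to C8. It also judged that the short chain would keep nitrogen, carbon and bromine off a straight line, and that this would cost some energy. The forecaster thought the nitrogen a fairly good nucleophile and the primary carbon C8 open to attack. From all this the forecaster concluded on a barrier and on two lengths at the saddle point.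

Now I turn to the calculation. The origin of energies and geometries is OrbMol v2, a neural network potential. I fix the convention: gas-phase electronic energy is meant, counted from the minimum on the reactant side, save where noted.

How high is the climb? It comes out as a 26.1 kcal/mol barrier. The blind forecast of 23.0 kcal/mol for the barrier was 3.1 kcal/mol too low. The path started from a single initial conformer.

I note the balance of the step as well, a reaction energy of -3.0 kcal/mol, between the two end minima, where the products remain together as an ion pair.

Next I want the bonds. The bond orders are Wiberg's, from GFN2-xTB.

I take the breaking bond now. It has a bond order of 0.53 for C8-Br5 at the saddle point. Its lengths are C8-Br5 measuring 1.96 Å at the reactant end of the path and C8-Br5 measuring 2.51 Å in the transition state. The guess of 2.55 Å for C8-Br5 was 0.04 Å too long.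

The new bond is next. It shows a bond order of 0.35 for N2-C8. I also write down N2-C8 measuring 1.51 Å in the path's last minimum and N2-C8 measuring 2.02 Å in the transition state. The forecast of 2.08 Å for N2-C8 ended up 0.06 Å too long. The potential stands in for ωB97M-V with def2-TZVPD.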